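The bonds to make and break sit in `C1COC([C:3]2=[CH:6][CH:9]=[CH:8][C@H:5]2[SiH3:7])O1>>C1COC([C@@:3]2([SiH3:7])[CH:5]=[CH:8][CH:9]=[CH:6]2)O1`: Si7-C3 is the new bond and Si7-C5 is lost. The step drawn here, read from left to right, is a [1,5]-sigmatropic shift of a silyl group around a cyclopentadiene ring.

In the reactant, C5 is the ring carbon that carries the silyl group and a hydrogen. C3, its neighbour in the five-membered carbon ring, carries the acetal ring with its two oxygens. C3-C6 and C9-C8 are the double bonds as drawn. On the product side the silyl group stands on C3 beside the acetal ring. C5-C8 rises to a double bond, C6-C9 rises to a double bond, C3-C6 drops to a single bond and C9-C8 drops to a single bond. The silicon passes from one ring carbon to its neighbour, and the carbon skeleton stays as it is.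

A chemist planning around this shift wants a number for the barrier, and wants to know how much that number depends on the level used. The saddle point and the minima on both sides were optimised at B3LYP-D3(BJ)/def2-SVP in the gas phase, and every other level here is a single point on those structures. What does a change of level do to the barrier? How high is the barrier at each level? What reaction energy comes with each? Barriers are counted from the reactant at its lowest located minimum; unless something else is named they are given in electronic energy, in the gas phase, at B3LYP-D3(BJ)/def2-SVP.

Start with the single point that keeps the functional and changes the basis set. In the calculation, set against B3LYP-D3(BJ)/def2-SVP, B3LYP-D3(BJ)/def2-TZVP//B3LYP-D3(BJ)/def2-SVP moves the barrier, counted from the reactant at its lowest located minimum, by 0.4 kcal/mol, which counts as about the same, both in electronic energy in the gas phase. Next come two levels built on a second functional. For the first of these, set against B3LYP-D3(BJ)/def2-SVP, M06-2X/6-31G(d)//B3LYP-D3(BJ)/def2-SVP lowers the barrier, counted from the reactant at its lowest located minimum, by 2.7 kcal/mol, both in electronic energy in the gas phase. For the other, set against B3LYP-D3(BJ)/def2-SVP, M06-2X/def2-TZVP//B3LYP-D3(BJ)/def2-SVP lowers the barrier, counted from the reactant at its lowest located minimum, by 2.7 kcal/mol, both in electronic energy in the gas phase. The third functional also comes with two basis sets. Here the computed shift is this: set against B3LYP-D3(BJ)/def2-SVP, ωB97X-D/6-311+G(d,p)//B3LYP-D3(BJ)/def2-SVP moves the barrier, counted from the reactant at its lowest located minimum, by 0.6 kcal/mol, which counts as about the same, both in electronic energy in the gas phase. With its other basis set, set against B3LYP-D3(BJ)/def2-SVP, ωB97X-D/def2-SVP//B3LYP-D3(BJ)/def2-SVP moves the barrier, counted from the reactant at its lowest located minimum, by 0.2 kcal/mol, which counts as about the same, both in electronic energy in the gas phase.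

How high is the saddle point at each level, with the geometry's own level at the head of the line? Keeping the structures of the saddle point and of the minima on both sides as B3LYP-D3(BJ)/def2-SVP gave them, the barrier in electronic energy above the reactant at its lowest located minimum in the gas phase is 14.5 kcal/mol at B3LYP-D3(BJ)/def2-SVP, 14.9 kcal/mol at B3LYP-D3(BJ)/def2-TZVP, 11.8 kcal/mol at M06-2X/6-31G(d), 11.8 kcal/mol at M06-2X/def2-TZVP, 15.2 kcal/mol at ωB97X-D/6-311+G(d,p) and 14.3 kcal/mol at ωB97X-D/def2-SVP.

Now the reaction energies, in the same order of levels. The line opens with a 2.7 kcal/mol reaction energy in electronic energy between the separate, relaxed molecules of the two sides at B3LYP-D3(BJ)/def2-SVP in the gas phase, and beside it stands a 2.8 kcal/mol reaction energy in electronic energy between the separate, relaxed molecules of the two sides at B3LYP-D3(BJ)/def2-TZVP//B3LYP-D3(BJ)/def2-SVP in the gas phase. Next come a 1.6 kcal/mol reaction energy in electronic energy between the separate, relaxed molecules of the two sides at M06-2X/6-31G(d)//B3LYP-D3(BJ)/def2-SVP in the gas phase and a 2.1 kcal/mol reaction energy in electronic energy between the separate, relaxed molecules of the two sides at M06-2X/def2-TZVP//B3LYP-D3(BJ)/def2-SVP in the gas phase. The line closes with a 2.7 kcal/mol reaction energy in electronic energy between the separate, relaxed molecules of the two sides at ωB97X-D/6-311+G(d,p)//B3LYP-D3(BJ)/def2-SVP in the gas phase and a 2.7 kcal/mol reaction energy in electronic energy between the separate, relaxed molecules of the two sides at ωB97X-D/def2-SVP//B3LYP-D3(BJ)/def2-SVP in the gas phase.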